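How high is the barrier when the ring in this molecule leaves its chair?

`CC(C)[NH:7][C@@H:3]1[CH2:2][CH2:1][C@H:8]([NH:6]C(CNC(=O)c2cc(C(F)(F)F)ccc2)=O)[CH2:4][CH2:5]1`

The drawing answers the first part of the exam question, which is what moves. The moving part is the all-carbon ring C3-C5-C4-C8-C1-C2, and C3 and C8 stand opposite each other on it. The motion is a cyclohexane ring passing out of its chair. N7 on C3 carries an isopropyl group, while N6 on C8 opens an amide arm that ends in a benzene ring bearing a trifluoromethyl group. The neural network potential OrbMol v2 yielded both geometries and energies.

The forecaster began from bare cyclohexane and its familiar climb out of the chair, then asked what the two nitrogen groups changed. It read the pair on C3 and C8 as cis, which put one axial and one equatorial in the starting chair. The axial isopropylamino group on C3 carried real strain from its contacts with axial hydrogens, though the forecaster judged that strain limited, as the attached nitrogen was small and its branched alkyl part could rotate away. Leaving the chair released part of that strain early, which trimmed the barrier a little. In the twist-boat both nitrogens could sit roughly pseudo-equatorial, so the end state dropped by about the same amount. A boat-like ring might also bring the amide hydrogen on N6 toward the lone pair on N7, but the forecaster counted this only lightly, as the long arm could already be folded in the start. It settled on a barrier a little below the parent ring's and an end state well above the start, again a little under the parent value.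

The calculation then follows the ring along a single path. The ring begins as a chair and ends as a twist-boat. In the chair, N7 on C3 is axial and N6 on C8 is equatorial. A chair with an axial group need not be the lower of the ring's two chairs. The total pucker of the ring moves from 0.57 Å through 0.58 Å at the saddle point to 0.79 Å. The measure is gas-phase electronic energy, from the first minimum. The calculation puts the saddle point at a barrier of 10.9 kcal/mol. One initial conformer stands behind the barrier. The end lies 4.8 kcal/mol above the start. The twist-boat then faces 6.1 kcal/mol for the reverse step. The potential mimics ωB97M-V/def2-TZVPD. The verdicts on the forecast come next. On the barrier the forecaster named 9.8 kcal/mol, which is 1.1 kcal/mol too low. The guess for the end minus the start, 4.4 kcal/mol, lay 0.4 kcal/mol too low. The step ends short of the other chair, which was not computed.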